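A: How high is the barrier on this step?

B: Take the drawing first. `[CoH:1]<-1(<-[C-:6]#[O+])(<-[C-]#[O+])(<-[CH:5](C[C@H](O)c2ccc(cc2)OCCCN2CCCCC2)=[CH2:3]1)<-[C-:4]#[O+]>>[Co:1](<-[C-:6]#[O+])(<-[C-]#[O+])(<-[C-:4]#[O+])[C@H:5](C[C@@H](c1ccc(cc1)OCCCN1CCCCC1)O)[CH3:3]`

A: I read a cobalt atom, Co1, bonded to H1 and holding an alkene side-on through its carbons C5 and C3. C3 is the terminal carbon of that alkene. C5 bears a side chain with an alcohol carbon and a benzene ring, and a piperidine ring stands at its end. What is going on here?

B: What happens here is a hydride shift from cobalt to the end carbon of a bound alkene.

A: What else sits on the metal?

B: In the starting complex Co1 holds three carbon monoxide ligands. On Co1, C4 starts opposite H1, and at the end it stands beside H1.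

A: Which atoms take part in the change?

B: C3-H1 forms while Co1-H1 and Co1-C3 turn into an agostic contact.

A: Does the drawing of the end tell the whole story?

B: At the end H1 and C3 are held by Co1 in an agostic contact that is not drawn.

A: How does the alkene lie before anything moves?

B: At the start the alkene is already lined up with the bond from Co1 to H1.

A: Which spin state do we have?

B: The complex was computed as a singlet at all three points.

A: What do the lengths say along the way?

B: The source of structures and energies is the neural network potential OrbMol v2; OrbMol v2 approximates ωB97M-V/def2-TZVPD, and a small network taught at this level on like steps corrected energies and geometries alike. At the transition state C3-H1 is 1.64 Å, at the end 1.16 Å. At the transition state Co1-H1 stands at 1.50 Å; it is 1.48 Å at the start and 1.75 Å at the end. At the saddle point Co1-C3 comes to 2.12 Å; it is 2.21 Å at the start and 2.21 Å at the end.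

A: What happens between C5 and C3, and between C5 and the metal?

B: At the start C5-C3 is 1.36 Å, at the transition state 1.40 Å, at the end 1.50 Å. At the saddle point Co1-C5 is 2.09 Å, at the end 1.97 Å.

A: What shape does H1 find itself in at the top of the climb?

B: The angle Co1-H1-C3 is 85° in the transition state, and the angle C5-Co1-H1 is 89° in the transition state.

A: Does the carbonyl on C6 take any part?

B: Co1-C6 goes from 1.78 Å at the start to 1.79 Å at the saddle and to 1.80 Å at the end.

A: Now the barrier I asked about?

B: Barriers are counted from the starting minimum, in gas-phase electronic energy. The step takes a climb of 1.7 kcal/mol to the saddle point. A single starting conformer underlies the barrier.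

A: And the end against the start?

B: The end lies 6.4 kcal/mol below the start.

A: How far can that climb be trusted?

B: In one direction, forward or back, the barrier lies near the error of the method. The electronic energies hold no zero-point energy, while a hydrogen moves in this step.

A: How many ways of placing the ligands went in?

B: One arrangement of the ligands was computed.

A: Did anyone try the alcohol or the piperidine nitrogen?

B: No other reactive group of the molecule was examined.

A: And the rest of the cycle?

B: The remaining steps of the cycle were not computed. The drawing fixed which carbon ends on cobalt, and the calculation did not choose it.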